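In `[H]/N=C(\N)[N:3]([C:7](C)=O)[CH:1]=[CH2:5]>>[H]/N=C(N)/[N:3]=[CH:1]/[CH2:5][C:7](C)=O` the bond C5-C7 has to form and the bond C7-N3 has to break. In this step, as in every member of its class, a carbon-carbon bond forms, a carbon-nitrogen bond breaks, a carbon-nitrogen single bond becomes a double bond and a carbon-carbon double bond becomes a single bond; the members are steps that start from one molecule, all from two public data sets and recomputed here. Of a structure only the changing bonds, and which of them have an atom in common, decide on membership; 10 non-hydrogen atoms is the largest member's size.

The reactant is an acylated guanidine: its central carbon carries an imino group, an amino group and N3. Besides that central carbon, N3 holds a vinyl group through C1 and an acetyl group through C7, and it bears no hydrogen. C1 is the inner carbon of the vinyl group and carries one hydrogen. C5 is the terminal carbon of the same group and carries two. C7 is the carbonyl carbon of the acetyl group, with its oxygen and a methyl group attached. In the reactant C5 and C7 stand apart, linked through C1 and N3. At the saddle point the reacting atoms N3, C1, C5 and C7 form a ring of four atoms. In the same step C1-N3 rises to a double bond and C5-C1 drops to a single bond. The product is an open-chain imine: C1 now bears N3 by its double bond, one hydrogen and C5. N3 bears C1 and the central carbon, C5 is a methylene carbon bearing C1 and C7, and C7 is a ketone carbon.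

B3LYP-D3(BJ)/def2-SVP, gas phase, for energies, geometries and harmonic frequencies alike; in this class one molecule passes through the saddle point, and both barriers count from the minimum at the reactant end of the path. Vibrations keep half a quantum each even at absolute zero: the zero-point energy; its change on the way to the saddle point goes into the barrier. For this step the calculation gives 48.2 kcal/mol in electronic energy and 46.5 kcal/mol with zero-point energy: its correction is -1.7 kcal/mol. -2.3 kcal/mol is the median correction over 194 of the class's steps, and -3.1 kcal/mol to -1.6 kcal/mol holds four in five of them; the step told here lies inside that range. An estimate for a further step of the class: its electronic barrier with 2.3 kcal/mol taken off, give or take 0.8 kcal/mol; at least four counted steps in five bear that out. For this step the median correction gives 45.9 kcal/mol, the computed barrier 46.5 kcal/mol: a gap of 0.6 kcal/mol, inside the margin.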